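In `CC(C)C[C:7]1=[C:6](Cl)[CH2:9][C:2](=[O:1])[CH2:8]1>>CC(C)C[C:7]([C:6](Cl)=[CH2:9])=[CH2:8].[C-:2]#[O+:1]` the bonds that have to be broken are C9-C2 and C8-C2, and no pair of atoms that stands apart on the left gets a new bond on the right. The step drawn here, read from left to right, is a cheletropic loss of carbon monoxide from a cyclic ketone to a diene. The left side is one molecule, a five-membered ring ketone with one carbon-carbon double bond in the ring. C2 is the carbonyl carbon and carries O1. C8 and C9 are the methylene groups on either side of it, and C6-C7 is the ring double bond. C6 carries a chlorine atom, and C7 carries an isobutyl group. The right side is two molecules. One is carbon monoxide, made of C2 and O1 alone and drawn with formal charges, minus on C2 and plus on O1. The other is an open-chain diene with four carbons in its backbone, C8, C7, C6 and C9 in that sequence, with the isobutyl group on C7 and the chlorine on C6. C8 and C9 are its two methylene ends. C9-C6 rises to a double bond, C7-C8 rises to a double bond, and C6-C7 drops to a single bond. C2-O1, double in the ketone, is triple in carbon monoxide. By reaction energy is meant the difference between the separate, relaxed molecules of the two sides; the energies are electronic, in the gas phase; one set of geometries, optimised at B3LYP-D3(BJ)/def2-SVP, serves both levels. From M06-2X/def2-TZVP to ωB97M-V/def2-TZVP this step's reaction energy goes from 25.9 kcal/mol to 27.5 kcal/mol, a shift of +1.6 kcal/mol. Among the 454 steps counted for this class, the shift has its median at +1.8 kcal/mol; +1.0 kcal/mol to +2.6 kcal/mol holds eight of ten; among those counted, this step lies inside that span. On a further step of the class, the reaction energy at ωB97M-V/def2-TZVP is estimated as the one at M06-2X/def2-TZVP plus 1.8 kcal/mol, with a margin of 0.8 kcal/mol, as far as that span reaches from the median; the margin is on the shift between the two levels alone, not on how accurate either level is. For this step the rule yields 25.9 kcal/mol plus 1.8 kcal/mol, that is 27.7 kcal/mol, against 27.5 kcal/mol at ωB97M-V/def2-TZVP; the difference, 0.2 kcal/mol, is inside the margin.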